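We begin with the ring of atoms in which the bonds change, and we put the step on the board: `CC(=O)c1ccc([C@H:4]([O:8][CH:6]=[CH2:7])[CH:5]=[CH2:9])cc1>>CC(=O)c1ccc(/[CH:4]=[CH:5]\[CH2:9][CH2:7][CH:6]=[O:8])cc1`. Let us walk along the chain from the oxygen. O8 is bonded to C4, C4 to C5, and C5 to C9 by a double bond. On the other side, O8 is bonded to C6, and C6 to C7 by a double bond. The two open ends of this chain are C7 and C9, both terminal methylene carbons. C4 also carries a benzene ring with an acetyl group in the para position, and both groups are drawn alike on the two sides of the arrow.

Now the product. C7-C9 is the new bond, and O8-C4 breaks. C6-O8 rises to a double bond, and the chain now ends in an aldehyde. C4-C5 rises to a double bond. C7-C6 drops to a single bond, and C5-C9 drops to a single bond. At the saddle point the reacting atoms form a ring of six, in the shape of a boat.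

The step drawn here, read from left to right, is a Claisen-type [3,3]-sigmatropic rearrangement of an allyl vinyl or allyl aryl ether, sulfide or amine.

The saddle point and the minima on both sides are optimised at B3LYP-D3(BJ)/def2-SVP, and every other level is a single point on those structures. How high is the barrier at each of these levels? What reaction energy does each one give? And how far does each number lie from the one at the level of the optimisation?

A convention comes first: unless something else is named, barriers are counted from the reactant at its lowest located minimum and given in electronic energy, in the gas phase, at B3LYP-D3(BJ)/def2-SVP. The calculation gives a barrier of 29.2 kcal/mol in electronic energy above the reactant at its lowest located minimum at B3LYP-D3(BJ)/def2-SVP in the gas phase. Our first single point brings a barrier of 27.7 kcal/mol in electronic energy above the reactant at its lowest located minimum at B3LYP-D3(BJ)/def2-TZVP//B3LYP-D3(BJ)/def2-SVP in the gas phase. Next on the board we write a barrier of 37.4 kcal/mol in electronic energy above the reactant at its lowest located minimum at M06-2X/6-31G(d)//B3LYP-D3(BJ)/def2-SVP in the gas phase. The column closes with a barrier of 36.0 kcal/mol in electronic energy above the reactant at its lowest located minimum at ωB97X-D/def2-TZVP//B3LYP-D3(BJ)/def2-SVP in the gas phase.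

Now the other end of the path, where the aldehyde stands. We start a second column with a -20.3 kcal/mol reaction energy in electronic energy between the reactant and the product, each at its lowest located minimum at B3LYP-D3(BJ)/def2-SVP in the gas phase. Beside it we write a -19.3 kcal/mol reaction energy in electronic energy between the reactant and the product, each at its lowest located minimum at B3LYP-D3(BJ)/def2-TZVP//B3LYP-D3(BJ)/def2-SVP in the gas phase. Then comes a -18.4 kcal/mol reaction energy in electronic energy between the reactant and the product, each at its lowest located minimum at M06-2X/6-31G(d)//B3LYP-D3(BJ)/def2-SVP in the gas phase. This column closes with a -20.2 kcal/mol reaction energy in electronic energy between the reactant and the product, each at its lowest located minimum at ωB97X-D/def2-TZVP//B3LYP-D3(BJ)/def2-SVP in the gas phase.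

Back to the saddle point, and to the question of how far apart the barriers lie, taking the levels in the same order. With B3LYP-D3(BJ)/def2-SVP as the reference, B3LYP-D3(BJ)/def2-TZVP//B3LYP-D3(BJ)/def2-SVP gives a barrier, counted from the reactant at its lowest located minimum, that is 1.5 kcal/mol lower, in electronic energy in the gas phase. On the next line of the board, with B3LYP-D3(BJ)/def2-SVP as the reference, M06-2X/6-31G(d)//B3LYP-D3(BJ)/def2-SVP gives a barrier, counted from the reactant at its lowest located minimum, that is 8.2 kcal/mol higher, in electronic energy in the gas phase. On the last line, with B3LYP-D3(BJ)/def2-SVP as the reference, ωB97X-D/def2-TZVP//B3LYP-D3(BJ)/def2-SVP gives a barrier, counted from the reactant at its lowest located minimum, that is 6.8 kcal/mol higher, in electronic energy in the gas phase.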